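The reactant `CC(C)(C)[C:4]([S:5][CH2:9][CH:6]=[CH2:1])=[CH2:2]` is an allyl vinyl sulfide. Sulfur S5 is bonded on one side to the vinyl carbon C4 and on the other to the allylic methylene C9. C4 carries a tert-butyl group and a double bond to the terminal methylene C2. C9 is joined to C6, and C6 is doubly bonded to the terminal methylene C1. In the product `CC(C)(C)[C:4](=[S:5])[CH2:2][CH2:1][CH:6]=[CH2:9]` the two terminal methylenes have been joined and sulfur has let go of the allyl group. Read off the drawings, C2-C1 forms and S5-C9 breaks. C4-S5 rises to a double bond and C9-C6 rises to a double bond. C2-C4 drops to a single bond and C6-C1 drops to a single bond. The six reacting atoms C1, C6, C9, S5, C4 and C2 form a ring at the transition state, and the path treated here passes through the boat shape of that ring.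

From the structures alone, the forecaster reasoned that a boat arrangement should cost more than a chair. It reasoned that the weak bond between sulfur and carbon should bring the barrier down relative to related rearrangements, and that the thioketone product should give the reaction little driving force. The tert-butyl group was expected to matter little, since the forecaster thought it remote from the forming bond. On timing, the forecaster argued that the bond from sulfur to the allyl carbon would stretch most readily, so it expected cleavage to run ahead of the joining of the two methylene ends. The forecaster judged the product only moderately favoured, so the saddle point should be central. The forecaster pictured a single smooth passage over one saddle point, and it expected no intermediate.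

Following the path calls for two conventions. On the energies, what follows is electronic energy at B3LYP-D3(BJ)/def2-SVP in the gas phase wherever nothing else is named, with each barrier counted from the minimum at the reactant end of the path. On the bonds, the bond orders are of Wiberg's kind, in the IAO basis.

The place to look at the reactant end is the gap between the two methylene carbons and the link from sulfur to the allyl group: 1% into the stretch of the path in which the bonds change, the electronic energy at B3LYP-D3(BJ)/def2-SVP in the gas phase stands at 7.4 kcal/mol above the minimum at the reactant end of the path; C2-C1 is 2.82 Å long (bond order 0.03), S5-C9 is 1.93 Å long (0.89). The next thing to watch is the same pair of distances at the top of the profile, where the transition state comes at 52% of the stretch of the path in which the bonds change. There, 52% into the stretch of the path in which the bonds change, the electronic energy at B3LYP-D3(BJ)/def2-SVP in the gas phase stands at 23.3 kcal/mol above the minimum at the reactant end of the path; C2-C1 is 2.19 Å long (bond order 0.40), S5-C9 is 2.45 Å long (0.39). At that saddle point S5-C9 is further along than C2-C1 at the transition state.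

The height of the climb comes out as a 23.3 kcal/mol barrier in electronic energy above the minimum at the reactant end of the path at B3LYP-D3(BJ)/def2-SVP in the gas phase. A single-point energy on the same geometries yields a 31.6 kcal/mol barrier in electronic energy above the minimum at the reactant end of the path at ωB97M-V/def2-TZVP//B3LYP-D3(BJ)/def2-SVP in the gas phase. Concerning the height, the blind forecast of 33.0 kcal/mol for the barrier in electronic energy above the minimum at the reactant end of the path at B3LYP-D3(BJ)/def2-SVP in the gas phase was 9.7 kcal/mol too high.

How do the two sigma bonds share the path? S5-C9 reaches half of its change at 46% of the stretch of the path in which the bonds change, and C2-C1 reaches half of its change at 58% of that stretch. The sequence: the blind forecast that S5-C9 would change before C2-C1 along the path has the numbers leaning in its favour: they put S5-C9 ahead, though not by enough on every measure for a firm call. As to where the saddle point lies, the forecast that the transition state would be central holds: judged by how far the bond changes have come, the transition state is central. The forecast that the path would run in one stage holds: along the path the bonds change in one stage.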